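What did the forecaster have in hand, and what was missing? It had the drawn reactant `[CH2:9]=[C:2](OC)[O:5][CH2:7][C:8](=[CH2:4])C(F)(F)F`, the drawn product `C=C(CCC(=O)OC)C(F)(F)F`, the bonds that change, and the word that the ring of six reacting atoms takes a boat shape. It had no energy, no distance and no bond order.

The drawings alone say this much. C2 carries a methoxy group and the methylene end C9. O5 links C2 to C7. C8 carries the trifluoromethyl group and the methylene end C4. On the way to the product C9-C4 forms and O5-C7 breaks. C2-O5 rises to a double bond and so does C7-C8, while C9-C2 drops to a single bond and C8-C4 does likewise.

How did the reasoning go from there? The forecaster reasoned that the methoxy group on C2 would push electron density toward C9 and would steady positive character at C2 as the carbon-oxygen bond loosened. It reasoned that this should lower the barrier. The trifluoromethyl group was expected to act as a mild brake on the new carbon-carbon bond. The forecaster thought that the boat would suffer from eclipsing and from a repulsion between C2 and C8 across the ring, so that its barrier should be raised again. For the geometry it pictured a long forming bond and a strongly stretched breaking bond. The transition state was expected to lie midway along the coordinate.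

What has to be known before anything else? The geometry of the saddle point. For the forming bond, the optimised structure has a C9-C4 distance of 2.31 Å at the transition state, against a C9-C4 distance of 1.53 Å at the product end of the path. The blind forecast of 2.25 Å for C9-C4 at the transition state was 0.06 Å too short, which counts as a hit.

Next comes the bond to oxygen. It starts from an O5-C7 distance of 1.41 Å at the reactant end of the path, and the saddle point shows an O5-C7 distance of 1.71 Å at the transition state. On this stretch: the forecast of 1.95 Å for O5-C7 was 0.24 Å too long.

How high is the climb? A convention is needed before the number means anything: barriers are counted from the reactant at its lowest located minimum; unless something else is named they are given in electronic energy, in the gas phase, at M06-2X/def2-TZVP//B3LYP-D3(BJ)/def2-SVP. The calculation finds a 27.9 kcal/mol barrier in electronic energy above the reactant at its lowest located minimum at M06-2X/def2-TZVP//B3LYP-D3(BJ)/def2-SVP in the gas phase. As for that height, the blind forecast of 30.0 kcal/mol for the barrier in electronic energy above the reactant at its lowest located minimum at M06-2X/def2-TZVP//B3LYP-D3(BJ)/def2-SVP in the gas phase was 2.1 kcal/mol too high.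

Distances alone do not say where on the path the saddle point stands. What does? The bond orders, once their meaning is fixed: the charges are IAO charges and the bond orders are of Wiberg's kind, in the IAO basis, at B3LYP-D3(BJ)/def2-SVP. For the new bond, C9-C4 has covered 35% of the way to its product bond order at the transition state. For the bond to oxygen, O5-C7 has covered 38% of the way to its product bond order. In the computed bond orders, on average the two forming and breaking bonds stand at 36% of their change in bond order. Concerning the place of the saddle point on the path, the blind forecast that the transition state would be central does not hold: this is an early transition state.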